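Student: How high is the barrier when `[CH2:7]=[CH:1][CH:9]=[CH2:4]` adds to `[CH2:8]=[CH:3]C(=O)N(C)C`, and what does the transition state look like?

A useful way to answer is to follow a forecaster who had to reason it out blind. It could see the two drawn molecules, the product `CN(C)C(=O)[C@@H:3]1[CH2:4][CH:9]=[CH:1][CH2:7][CH2:8]1`, the list of bonds that change, the method and the medium. It saw no energy, no length and no bond order from the calculation. Let me name the players: partner A is `[CH2:7]=[CH:1][CH:9]=[CH2:4]`, which bears C1, C4, C7 and C9, and partner B is `[CH2:8]=[CH:3]C(=O)N(C)C`, which bears C3 and C8. As labelled, the whole change is `[CH2:7]=[CH:1][CH:9]=[CH2:4].CN(C)C(=O)[CH:3]=[CH2:8]>>CN(C)C(=O)[C@@H:3]1[CH2:4][CH:9]=[CH:1][CH2:7][CH2:8]1`.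

Read the structures yourself. C7 and C4 are the two methylene ends of the four-carbon chain. C8 is the methylene end of the other molecule's double bond, and C3 is the carbon that bears the dimethylamide group. C7-C8 forms and C4-C3 forms, so a six-membered ring closes in the product. C1-C9 rises to a double bond. C7-C1 drops to a single bond, C9-C4 drops to a single bond, and C8-C3 drops to a single bond.

Now the reasoning from the structures alone. The forecaster reasoned that the dimethylamide group pulls electrons out of the double bond only weakly, since the nitrogen lone pair should push density back into the carbonyl. It thought that this pull would still bring the empty orbital of the alkene down enough for a plain diene to add with reasonable ease. It reasoned that the exo arrangement should cost a little on top, and it expected next to no penalty from the s-cis shape. From these points the forecaster inferred its value for the barrier.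

For the geometry, the forecaster argued that the carbonyl-bearing carbon should polarise the double bond. It expected C8 to be the electron-poorer end, so that C7-C8 would be the shorter of the two new contacts and C4-C3 the longer. The forecaster judged that a weak group should give a moderate difference between the two lengths. It thought that both distances would stand far from a single-bond length, and it expected the diene to be only partly flattened. The forecaster reasoned that heat should be released, so that the transition state should be early.

Then comes what the calculation found, starting with the geometry. The reacting atoms form a ring of six atoms at the saddle point, in the exo shape, with the amide carbonyl group s-cis to the reacting C8-C3 double bond, and the vibrational analysis shows a single imaginary frequency of 458i cm-1. The optimised structure has a C7-C8 distance of 2.09 Å at the transition state. For this bond, the forecast of 2.18 Å for C7-C8 is 0.09 Å longer than the calculated value and counts as a hit. The other new contact appears with a C4-C3 distance of 2.45 Å. The forecast of 2.40 Å for C4-C3 is 0.05 Å shorter than the calculated value and counts as a hit.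

How far have the bonds come at that point? A word on terms: by bond order is meant the Wiberg bond order in the IAO basis, by charge the IAO charge, at B3LYP-D3(BJ)/def2-SVP. In the computed structure, C7-C8 stands at 43% of its change in bond order at the transition state, and C4-C3 stands at 28% of its change in bond order. Over the pair, on average the two forming bonds stand at 36% of their change in bond order. On the place of the saddle point along the change, the blind forecast that the transition state would be early holds: the transition state is early.

Now the energies, with their convention stated once: barriers are counted from the separated molecules; unless something else is named they are given in electronic energy, in the gas phase, at ωB97M-V/def2-TZVP//B3LYP-D3(BJ)/def2-SVP. The geometry method by itself yields a barrier in electronic energy above the separated molecules at B3LYP-D3(BJ)/def2-SVP in the gas phase that comes to 9.9 kcal/mol. It can be split into parts. Bending the two molecules into their shapes at the saddle point costs an electronic distortion energy of partner A of 18.1 kcal/mol at B3LYP-D3(BJ)/def2-SVP in the gas phase and an electronic distortion energy of partner B of 9.1 kcal/mol at B3LYP-D3(BJ)/def2-SVP in the gas phase. Against these stands an electronic interaction energy of -17.4 kcal/mol between the two distorted partners at the transition state at B3LYP-D3(BJ)/def2-SVP in the gas phase. The whole addition ends with a reaction energy of -47.3 kcal/mol in electronic energy between the separate, relaxed molecules of the two sides at ωB97M-V/def2-TZVP//B3LYP-D3(BJ)/def2-SVP in the gas phase. That leaves your question about the height, and the answer is a barrier in electronic energy above the separated molecules at ωB97M-V/def2-TZVP//B3LYP-D3(BJ)/def2-SVP in the gas phase that comes to 16.4 kcal/mol. Set against this number, the blind forecast of 21.0 kcal/mol for the barrier in electronic energy above the separated molecules at ωB97M-V/def2-TZVP//B3LYP-D3(BJ)/def2-SVP in the gas phase lies 4.6 kcal/mol over the calculated value.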